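Which bonds change in the step `CC(C)(C)Oc1cccc[c:6]1[C:1](=O)[N:8]=[N+:2]=[N-:9]>>CC(C)(C)Oc1cccc[c:6]1[N:8]=[C:1]=O.[N:2]#[N:9]`, and how high is its barrier?

The bonds to be made and broken are these: C6-N8 forms, while C6-C1 and N8-N2 break. As drawn, from left to right, this step is a Curtius rearrangement.

The reactant `CC(C)(C)Oc1cccc[c:6]1[C:1](=O)[N:8]=[N+:2]=[N-:9]` is an acyl azide built on a benzene ring. The six-membered ring carries two substituents on neighbouring carbons: a tert-butoxy group, joined through its oxygen, and the acyl azide group, joined through C6-C1. C6 is the ring carbon that holds the acyl azide group; it bears no hydrogen, and its ring neighbour bears the tert-butoxy oxygen. C1 is a carbonyl carbon with three partners: C6, N8 and its doubly bonded oxygen. N8 bears C1 and N2. N2 stands in the middle of the azide chain with a formal positive charge, and N9 stands at its end with a formal negative charge; N8-N2 and N2-N9 are both drawn as double bonds.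

As drawn, the ring carbon C6 gives up its bond to C1 and gains a bond to N8, so the ring now bears nitrogen where it bore carbon. C1 keeps its oxygen, and C1-N8 rises to a double bond, which makes `CC(C)(C)Oc1cccc[c:6]1[N:8]=[C:1]=O` an aryl isocyanate. N2-N9 rises to a triple bond, and the loss of N8-N2 sets these two atoms free as neutral dinitrogen, `N#N`. The tert-butoxy group stands unchanged on the ring.

Both barriers are electronic energies in the gas phase, counted from the reactant at its lowest located minimum, on geometries from B3LYP-D3(BJ)/def2-SVP. At B3LYP-D3(BJ)/def2-SVP this step's barrier is 35.2 kcal/mol, at B3LYP-D3(BJ)/def2-TZVP 29.4 kcal/mol: a move by -5.8 kcal/mol. The 203 steps of its class computed alike show -5.7 kcal/mol in the median for that change, eight of ten between -6.8 kcal/mol and -5.2 kcal/mol: this step lies inside that span. The barrier at B3LYP-D3(BJ)/def2-SVP with the class's median added came within 1.1 kcal/mol of the barrier at B3LYP-D3(BJ)/def2-TZVP in eight of ten or more of these steps: allow for as much on a next step of the class. For this step the sum is 29.5 kcal/mol and the barrier at B3LYP-D3(BJ)/def2-TZVP 29.4 kcal/mol: 0.1 kcal/mol apart, within the allowance.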